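What happens to the atoms in `COC/[CH:2]=[CH:4]/[O:1][CH2:9]/[CH:6]=[CH:3]/C>>COC[C@H:2]([C@@H:3](C)[CH:6]=[CH2:9])[CH:4]=[O:1]`, and how high is the barrier to it?

Start with the ring of atoms in which the bonds change: at the saddle point it has six members, C2, C4, O1, C9, C6 and C3, and its shape is a chair. To see where these atoms come from, walk along the reactant, which as drawn is an open chain. A methoxymethyl group stands on C2, and C2 carries a double bond to C4. C4 is bound to the ether oxygen O1, O1 to the methylene carbon C9, and C9 to C6. C6 carries a double bond to C3, and C3 bears a methyl group. Each double bond is drawn trans. This molecule is an allyl vinyl ether, and C2 and C3 are the two ends of its six-atom stretch.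

Now turn to the product. C2 and C3 are bonded to each other. C2 bears the methoxymethyl group and a formyl group made of C4 and O1, while C3 bears the methyl group and a vinyl group made of C6 and C9.

Reading the two drawings side by side gives the bond changes. C2-C3 forms, and O1-C9 breaks. C4-O1 rises to a double bond, and so does C9-C6. C2-C4 drops to a single bond, and so does C6-C3. All six changes belong to the same step, a Claisen rearrangement, and the ether becomes an aldehyde. The methoxymethyl group and the methyl group take no part in these bond changes. C2 and C3, each part of a double bond in the reactant, are stereocentres in the product, each drawn with a defined configuration.

Each number in a solvent rests on single points at the gas-phase geometries, in electronic energy at B3LYP-D3(BJ)/def2-SVP, and is set against the gas phase; the barrier is counted from the minimum at the reactant end of the path; up to 0.5 kcal/mol counts as about the same. The calculation gives this rearrangement a barrier of 25.3 kcal/mol in the gas phase. In acetonitrile the conductor-like model lowers the barrier by 0.4 kcal/mol and SMD raises it by 0.1 kcal/mol: both count as about the same as in the gas phase. In toluene the conductor-like model lowers the barrier by 0.2 kcal/mol and SMD raises it by 0.2 kcal/mol: both count as about the same as in the gas phase. Acetonitrile and toluene leave the barrier about where the other does, 0.2 kcal/mol apart, both in the conductor-like model. Charges are IAO charges. The labelled atoms are the vinyl carbons C2 and C4, the ether oxygen O1, the methylene carbon C9 and the alkene carbons C6 and C3, and at them C2-C3 forms, O1-C9 breaks, C4-O1 and C9-C6 rise to double bonds, and C2-C4 and C6-C3 drop to single bonds. At the transition state the labelled atoms bear 0.18 e more charge, signs aside, than at the reactant end of the path. In every 100 steps computed alike whose labelled atoms bear over 0.10 e more charge, signs aside, at the transition state, acetonitrile in the conductor-like model lowers the barrier in 73, raises it in 7 and leaves it about the same in 20: this step belongs to the 20 with about the same barrier; in SMD acetonitrile leaves this step's barrier about the same.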